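`c1ccc([C:7]#[N+:5][S-:9])cc1.C1COC(C[C:4]#[CH:8])O1>>c1ccc(-[c:7]2[n:5][s:9][cH:8][c:4]2CC2OCCO2)cc1`

`c1ccc([C:7]#[N+:5][S-:9])cc1.FC(F)(F)C[C:4]#[CH:8]>>FC(F)(F)C[c:4]1[c:7](-c2ccccc2)[n:5][s:9][cH:8]1`

The two reactions drawn here belong to one class: read from left to right, each is a 1,3-dipolar cycloaddition of a nitrile sulfide to an alkyne.

Same in both the 1,3-dioxolan-2-yl member and the trifluoromethyl member: the nitrile sulfide `[S-:9][N+:5]#[C:7]c1ccccc1`, a phenyl ring on C7, with C7 triple-bonded to N5 and N5 bonded to S9, formal plus on N5, formal minus on S9. Its partner in each member is an alkyne with a hydrogen on the end carbon, C8. The inner alkyne carbon, C4, carries a methylene group. Two bonds form in the same step: C7-C4 and S9-C8. Neither reaction as drawn breaks a bond outright. C7-N5 and C4-C8 are triple on the left and stand as ring bonds on the right. The nitrogen-sulfur bond stays.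

The one changed group stands on that methylene carbon. In the 1,3-dioxolan-2-yl member it is a saturated five-membered ring with two oxygens, bonded through the carbon between them. In the trifluoromethyl member it is a carbon with three fluorines. Either way the group is on no atom that forms a bond: the methylene carbon lies between it and C4.

Each product is an isothiazole, a five-membered ring with sulfur and nitrogen as neighbours. Its ring atoms, in order, are C7, N5, S9, C8, C4. C7 keeps the phenyl ring, C8 its hydrogen, C4 the side chain.

Each structure is the one optimised in the gas phase, with the solvent model added by a single-point calculation; two barriers that lie 1.0 kcal/mol or less apart count as too close to call; a barrier means, for both members, the height above the separated molecules; the barriers are given in electronic energy, all of them at B3LYP-D3(BJ)/def2-SVP. For the 1,3-dioxolan-2-yl member the barrier in the gas phase is 6.0 kcal/mol, for the trifluoromethyl member it is 7.5 kcal/mol: the 1,3-dioxolan-2-yl member has the lower barrier, by 1.5 kcal/mol. The 1,3-dioxolan-2-yl member's barrier stands at 8.3 kcal/mol and the trifluoromethyl member's at 8.7 kcal/mol in a conductor-like polarizable continuum model of toluene; the gap, 0.4 kcal/mol, is too close to call. Between the gas phase and the conductor-like model of toluene the two barriers move by +2.3 kcal/mol (the 1,3-dioxolan-2-yl member) and +1.2 kcal/mol (the trifluoromethyl member); the gap between the two, counted as the trifluoromethyl member's barrier less the 1,3-dioxolan-2-yl member's, changes from +1.5 kcal/mol to +0.4 kcal/mol, by 1.1 kcal/mol. With 383 pairs of 291 reactions of this class counted, the median size of a barrier's move is 1.2 kcal/mol, that of a gap's move 0.1 kcal/mol; 0.3 kcal/mol or less is the move of eight gaps in ten; 134 of the pairs have a gap that is called in the gas phase: in the conductor-like model of toluene the order is kept in 121 of these, turned round in none and too close to call in 13; the class's count takes in this pair too. As for a further pair of this class, the gap in the conductor-like model of toluene is usually found within 0.3 kcal/mol of the gap in the gas phase; a single barrier is another matter: its median move, 1.2 kcal/mol, is at least twice the gap's, 0.1 kcal/mol; these numbers are on the change of medium alone, not on how true the continuum model is. This pair's gap moves by 1.1 kcal/mol, beyond the allowance of 0.3 kcal/mol; and the order that is called in the gas phase cannot be called in the conductor-like model of toluene.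

How often such an estimate holds was counted on some computed cases of the class; for further cases it may hold less often.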